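Start with what hangs on the reacting atoms in `O/[CH:1]=[CH:7]\O.C/[N:2]=[CH:3]/N>>C[N:2]1[C@H:7](O)[C@H:1](O)[C@H:3]1N`: C1 and C7 each carry one hydroxyl group and one hydrogen, N2 carries a methyl group, and C3 carries an amino group and one hydrogen. This step is classed by the bonds that change in it: a carbon-carbon bond forms, a carbon-nitrogen bond forms, a carbon-carbon double bond becomes a single bond and a carbon-nitrogen double bond becomes a single bond; the other members are steps that start from two molecules, taken from a public data set and computed anew, that share this pattern. For the class it counts which bonds change and which of them share an atom, nothing else in the molecules; no member has more than 10 non-hydrogen atoms. Now the partners, for my own later use. The enediol `O/[CH:1]=[CH:7]\O` is just two carbons joined by a double bond, with its hydroxyl groups cis across it. The amidine `C/[N:2]=[CH:3]/N` has its double bond between N2 and C3, with the methyl and amino groups trans across it. Each molecule has four non-hydrogen atoms. C3-C1 forms, joining the amidine carbon to one enediol carbon. N2-C7 forms, joining the amidine nitrogen to the other enediol carbon. In the same step, C1-C7 drops to a single bond and N2-C3 drops to a single bond. At the saddle point the reacting atoms form a ring of four atoms. New in the product `C[N:2]1[C@H:3](N)[C@@H:1](O)[C@H:7]1O` is a four-membered ring of N2, C7, C1 and C3: a methyl-bearing ring nitrogen, two neighbouring hydroxyl-bearing carbons and an amino-bearing carbon, all three ring carbons drawn as stereocentres. Electronic energies in the gas phase, barriers from the separated molecules; both levels on geometries from B3LYP-D3(BJ)/def2-SVP. This step's barrier is 59.1 kcal/mol at B3LYP-D3(BJ)/def2-SVP and 63.3 kcal/mol at ωB97M-V/def2-TZVP: it moves by +4.2 kcal/mol. Over 85 steps of the class, computed alike, that change has a median of +2.7 kcal/mol; its middle eight tenths run from +1.2 kcal/mol to +4.6 kcal/mol: this step lies inside that span. What carries over to a next step computed alike is the barrier at B3LYP-D3(BJ)/def2-SVP plus the class's median, with an allowance of 1.9 kcal/mol, as an estimate of the barrier at ωB97M-V/def2-TZVP: it held in eight of ten or more of these steps. Taken as it is, this step's barrier at B3LYP-D3(BJ)/def2-SVP misses the one at ωB97M-V/def2-TZVP by 4.2 kcal/mol; the class's median added gives a sum of 61.8 kcal/mol, 1.5 kcal/mol away: within the allowance. This step belongs to the 85 steps counted.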